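Question: what goes in, what changes and what comes out in each of the two reactions below, and what does the calculation find when the two are set side by side?

The first reaction is `N/[CH:7]=[C:8](/N)C[C:11](=O)[OH:4]>>N[CH:7]([OH:4])[C:8]1(N)C[C:11]1=O`, and the second reaction is `Nc1n[nH][n:6][cH:2]1>>NC1=[C+:2][NH:6]N[N-]1`.

The answer begins with the first reaction. What goes in is one open-chain molecule, `N/[CH:7]=[C:8](/N)C[C:11](=O)[OH:4]`. At one end of the chain stands a carboxylic acid group: C11 is its carbon, it carries a doubly bonded oxygen, and O4 is the oxygen of its hydroxyl group. A methylene group links C11 to C8. C8 bears an amino group and is doubly bonded to C7, and C7 bears a second amino group and one hydrogen atom. Four bonds change. The bond C11-C8 forms, and with the methylene carbon tied to both atoms a carbon ring closes. The bond C7-O4 forms. The bond C11-O4 breaks. The hydroxyl group, its hydrogen still on O4, thereby moves from the acid carbon to the alkene end. The bond C8-C7 drops to a single bond. The four reacting atoms C7, C8, C11 and O4 form a ring of four at the saddle point. What comes out is `N[CH:7]([OH:4])[C:8]1(N)C[C:11]1=O`. It holds a ring of three carbon atoms, which the starting chain lacked. One ring carbon is a ketone carbon, one is the methylene carbon, and one bears an amino group and a side chain. That side chain is a single carbon with an amino group, a hydroxyl group and a hydrogen atom. The acid group and the alkene are gone. Every hydrogen atom sits on the atom that held it at the start.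

The level is ωB97M-V/def2-TZVP on geometries from B3LYP-D3(BJ)/def2-SVP in the gas phase throughout; each barrier is counted from the minimum at the reactant end of the path. Temperature 298.15 K; zero-point and thermal terms from a frequency calculation at B3LYP-D3(BJ)/def2-SVP. For the first reaction, in kcal/mol: 78.7 in electronic energy, 76.6 with zero-point energy, 76.0 as an enthalpy, 78.0 as a free energy (harmonic, 1 atm), 77.6 as a free energy (low modes after Grimme, 1 M).

Now the second reaction. What goes in is `Nc1n[nH][n:6][cH:2]1`, a triazole: a ring of five atoms, two carbons and three nitrogens in a row. One ring carbon bears an amino group. The other ring carbon is C2, and it bears the hydrogen H2. N6 is the ring nitrogen bonded to C2. The middle nitrogen of the three, next to N6, bears a hydrogen of its own, and the third nitrogen stands beside the amino-bearing carbon. Two bonds change. The bond N6-H2 forms. The bond C2-H2 breaks. H2 thereby moves from a ring carbon to the ring nitrogen beside it, and the five ring atoms stay linked in the same sequence. What comes out is `NC1=[C+:2][NH:6]N[N-]1`. In this drawing C2 bears a positive formal charge and carries no hydrogen, N6 and the middle nitrogen each bear one hydrogen, and the third nitrogen bears a negative formal charge. The two ring carbons are drawn with a double bond between them, and the amino group stands where it stood. New at the end are the bond from N6 to hydrogen and the two formal charges; gone is the bond from the ring carbon to hydrogen.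

The barrier of the second reaction, kind by kind, in kcal/mol: 81.4 (electronic energy), 77.2 (with zero-point energy), 77.3 (enthalpy), 77.2 (free energy, harmonic, 1 atm), 77.2 (free energy, low modes after Grimme, 1 M). From 1 atm to 1 M neither free-energy barrier moves: in each reaction one species becomes one saddle point. The low modes' treatment after Grimme moves the first reaction's barrier by -0.4 and the second's by 0.0 kcal/mol in the last step, apart from the standard state.

Set side by side, one or more of the bonds that form or break in the second reaction end at a hydrogen atom, in the first reaction none does; both start from one molecule and end as one. The drawings show further likenesses and differences. Each starting molecule bears amino nitrogen that takes no part in the change, and each product has the atoms of its starting molecule, bonded anew. The open-chain acid ends with a ring that was absent at the start, whereas the triazole keeps its ring from start to end. The open-chain acid holds two oxygen atoms, the triazole holds none. Four bonds change in the ring closure and two in the hydrogen shift. The product of the ring closure is drawn free of formal charges, the product of the hydrogen shift with two.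

For the hydroxyl shift with ring closure and the hydrogen shift on the triazole ring, the calculation finds that in electronic energy the second reaction's barrier is the higher by 2.7 kcal/mol; in free energy (low modes after Grimme, 1 M) the two lie within 1.0 kcal/mol of each other: the gap has closed to within that mark. With four reacting atoms, C7, C8, C11 and O4, the first reaction's zero-point step, -2.1 kcal/mol, lies between the first and the last tenth of the 2,894 reactions from one molecule with no hydrogen among the atoms whose bonds form or break, whose changing bonds close a ring of four: median -1.9, first and last tenth -3.3 and -0.8 kcal/mol. Where H2 goes from C2 to N6, the second reaction's zero-point step, -4.2 kcal/mol, lies between the first and the last tenth of the 624 reactions from one molecule, where a hydrogen goes from carbon to nitrogen: median -3.9, first and last tenth -4.9 and -3.1 kcal/mol. Computed for the two drawings in turn, zero-point energy shifts the second reaction's barrier by -4.2 and the first reaction's by -2.1 kcal/mol; 2.1 kcal/mol lies between the two steps, and the lower one is the second reaction's. Counting the bonds to hydrogen off the drawings gives eight in the open-chain acid and four in the triazole, and the first reaction has eight modes above 2,500 cm-1 in the reactant and eight at the saddle point; the second has four and three; in both the first count equals the number of bonds to hydrogen atoms. On the triazole ring the bond C2-H2 breaks, and of the two zero-point steps the modes above 2,500 cm-1 give +0.3 in the first reaction and -4.6 kcal/mol in the second, 4.9 kcal/mol apart, the lower in the second reaction; all other modes together give -2.4 in the first and +0.4 kcal/mol in the second. Against other computed pairs, the zero-point step is the lower where a hydrogen is among the atoms whose bonds form or break, as in 79 of 100 pairs of this kind. The modes above 2,500 cm-1 are the stretches of the bonds to hydrogen; in the second reaction the one such bond that breaks has no stretch of that kind at the saddle point: it has become the motion over the barrier, which carries no zero-point energy: so the second reaction's barrier with zero-point energy falls.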